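`CCO[C:1]1=[CH:3][C:9](=O)[C@H:6]1C#N`

Which bonds have to be made and broken among C1, C3, C6 and C9? Read the reaction from left to right and you have them: `CCO[C:1]1=[CH:3][C:9](=O)[C@H:6]1C#N>>CCO/[C:1]([CH:3]=[C:9]=O)=[CH:6]\C#N`. As drawn, from left to right, this step is an electrocyclic ring opening of a cyclobutenone to a vinylketene.

Start on the left. What do you see? A ring of four carbons, and you can walk round it as C1, C3, C9, C6 and back to C1. C1 and C3 share the ring's carbon-carbon double bond. C1 carries the ethoxy group through its oxygen and bears no hydrogen, while C3 bears one hydrogen. C9 is the ring's carbonyl carbon, doubly bonded to its oxygen. C6 is the stereocentre: it carries one hydrogen and the cyano group, and it is joined to both C9 and C1.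

Now, which bond is lost? C9-C6 breaks, and that opens the ring. Does any bond join two atoms that were apart on the left? None does. The other three changes are changes of order. C9-C3 rises to a double bond, C1-C6 rises to a double bond, and C3-C1 drops to a single bond.

What do you have on the right? An open chain. C9 now bears two double bonds, one to C3 and one to its oxygen, and this is the ketene end. C1 bears the ethoxy group and C6 bears the cyano group and its hydrogen. As drawn, those two groups stand on the same side of the new double bond.

Electronic energies in the gas phase, barriers from the minimum at the reactant end of the path; both levels on geometries from B3LYP-D3(BJ)/def2-SVP. From M06-2X/def2-TZVP to ωB97M-V/def2-TZVP this step's barrier goes from 17.2 kcal/mol to 17.8 kcal/mol: by +0.6 kcal/mol. Eight of ten of the 95 steps of its class computed alike show a move between +0.6 kcal/mol and +1.5 kcal/mol, with a median of +1.0 kcal/mol: this step lies at the lower edge of that span. What to allow for on a next step of this class computed alike: 0.5 kcal/mol around the barrier at M06-2X/def2-TZVP with the class's median added, as in eight of ten or more of these steps. For this step too the sum came within the allowance: 18.2 kcal/mol, 0.4 kcal/mol from its barrier at ωB97M-V/def2-TZVP; taken as it is, the barrier at M06-2X/def2-TZVP misses that at ωB97M-V/def2-TZVP by 0.6 kcal/mol; this step is itself among the 95 steps counted.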